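In `c1coc([C:4]2=[CH:8][C@@H:6]3O[C@H:1]2[CH:9]=[CH:5]3)n1>>o1[cH:1][cH:9][cH:5][cH:6]1.c1coc([C:4]#[CH:8])n1` two bonds have to break, C1-C4 and C6-C8, and none forms. As drawn, from left to right, this step is a retro-Diels-Alder loss of an alkyne from a 7-oxanorbornadiene to a furan. Read the drawn reactant closely: C1 and C6 are linked three ways, through the ring oxygen, through C4 and C8, and through C9 and C5, and the five-membered ring with oxygen and nitrogen stands on C4. Once C1-C4 and C6-C8 are gone, C4 and C8 leave as the alkyne, with C8-C4 drawn triple where it was drawn double, and C1, C9, C5, C6 and the oxygen remain as the furan. That much the structures tell. What they leave open is how high the saddle point between these two ends lies, and what exactly such a height contains.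

A sceptic wants the convention named ahead of any figure. Barriers are counted from the reactant at its lowest located minimum; unless something else is named they are given in electronic energy, in the gas phase, at ωB97M-V/def2-TZVP//B3LYP-D3(BJ)/def2-SVP. On that footing the step has a 41.3 kcal/mol barrier in electronic energy above the reactant at its lowest located minimum at ωB97M-V/def2-TZVP//B3LYP-D3(BJ)/def2-SVP in the gas phase. Is that bare figure all that a chemist can mean by the barrier? It leaves out vibrational motion, and the next thing to know is what that motion does to it. Counted with that motion, the step has a 38.7 kcal/mol barrier in electronic energy with zero-point energy above the reactant at its lowest located minimum at ωB97M-V/def2-TZVP//B3LYP-D3(BJ)/def2-SVP in the gas phase. Enthalpy is the next kind to ask about, and here the step has a 39.2 kcal/mol barrier in enthalpy above the reactant at its lowest located minimum at ωB97M-V/def2-TZVP//B3LYP-D3(BJ)/def2-SVP in the gas phase. And free energy, with every vibration treated as harmonic? The calculation arrives at a 37.9 kcal/mol barrier in free energy (harmonic, 1 atm) above the reactant at its lowest located minimum at ωB97M-V/def2-TZVP//B3LYP-D3(BJ)/def2-SVP in the gas phase.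

That count treats soft vibrations and stiff ones alike. The treatment of low modes after Grimme gives each vibration an entropy between that of a harmonic oscillator and that of a free rotor, closer to the rotor the softer the vibration, while zero-point energy and enthalpy stay harmonic. With that treatment the step has a 38.1 kcal/mol barrier in free energy (low modes after Grimme, 1 atm) above the reactant at its lowest located minimum at ωB97M-V/def2-TZVP//B3LYP-D3(BJ)/def2-SVP in the gas phase. Does the standard state change anything? For the harmonic count the molar standard state gives a 37.9 kcal/mol barrier in free energy (harmonic, 1 M) above the reactant at its lowest located minimum at ωB97M-V/def2-TZVP//B3LYP-D3(BJ)/def2-SVP in the gas phase. For the Grimme count it gives a 38.1 kcal/mol barrier in free energy (low modes after Grimme, 1 M) above the reactant at its lowest located minimum at ωB97M-V/def2-TZVP//B3LYP-D3(BJ)/def2-SVP in the gas phase.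

A question remains: from where is all this counted? Every figure so far starts from the reactant at its lowest located minimum. The path offers a second starting point, and the step has a 41.3 kcal/mol barrier in electronic energy above the minimum at the reactant end of the path at ωB97M-V/def2-TZVP//B3LYP-D3(BJ)/def2-SVP in the gas phase.

Where does the step lead? The step has a reaction energy in electronic energy between the minima at the two ends of the path at B3LYP-D3(BJ)/def2-SVP in the gas phase that comes to 13.4 kcal/mol. It also has a reaction energy in electronic energy between the minima at the two ends of the path at ωB97M-V/def2-TZVP//B3LYP-D3(BJ)/def2-SVP in the gas phase that comes to 16.9 kcal/mol.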